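What changes in each of the two reactions below, bond by bond, and what does the calculation give for each of them on the way from the reactant to the saddle point?

The first reaction is `C[N:14]([C:5](N)=O)[CH2:9][OH:10]>>C[N:14]=[CH2:9].N[C:5](=O)[OH:10]`, and the second reaction is `[H]/N=[C:7](\[CH:12]=[CH2:6])[CH:13](ON)[CH3:8]>>N=[C:7]=[CH:12][CH3:6].NO[CH:13]=[CH2:8]`.

Take the named atoms of the first reaction. N14 is a urea nitrogen with three carbon neighbours: an unlabelled methyl carbon, the carbonyl carbon C5 and the methylene carbon C9. C5 is the carbonyl carbon of the urea; besides N14 it holds a doubly bonded oxygen and an amino group. C9 is a methylene carbon that stands between N14 and O10. O10 is the oxygen of a hydroxyl group, and it keeps its one hydrogen from start to finish. The reactant as a whole is a urea in which one nitrogen carries a methyl group and a hydroxymethyl group, while the other nitrogen is an unsubstituted amino group.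

Now the named atoms of the second reaction. C7 is an imine carbon: it is doubly bonded to an unlabelled nitrogen that carries one hydrogen, and it has two carbon neighbours, C12 and C13. C12 and C6 make up a vinyl group on C7, with C12 the inner carbon and C6 the terminal methylene carbon. C13 is a carbon with one hydrogen of its own, bonded to C7, to C8 and to an oxygen that carries an amino group. C8 is the methyl carbon on C13. H8 is one of the hydrogens of that methyl group. The reactant thus holds an imine and a vinyl group on one carbon, and next door a carbon that bears the oxygen and the methyl group.

Across the step of the first reaction the hydroxyl group changes its carbon, and the urea comes apart. C5-O10 forms. C9-O10 breaks. N14-C5 breaks. C9-N14 rises to a double bond. The atoms C5, N14, C9 and O10 make up a ring of four atoms at the transition state. Two molecules are there at the end that were not there at the start. One is the imine `[CH2:9]=[N:14]C`, in which N14 keeps its methyl group and is doubly bonded to C9. The other is carbamic acid `N[C:5](=O)[OH:10]`, in which C5 keeps its amino group and its carbonyl oxygen and now holds the hydroxyl group too. The methyl group and the amino group of the urea look on: their bonds stand nowhere among the changes.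

Across the step of the second reaction a hydrogen travels from one end of the chain to the other, and the chain comes apart in the middle. C8-H8 breaks. C6-H8 forms. C7-C13 breaks. C13-C8 rises to a double bond. C12-C7 rises to a double bond. C12-C6 drops to a single bond. The six atoms H8, C8, C13, C7, C12 and C6 make up the ring at the transition state. Again two molecules come out. One is the ketenimine `[CH3:6][CH:12]=[C:7]=N`, in which C7 has double bonds to its nitrogen and to C12, and C6 has become a methyl carbon by taking up H8. The other is `[CH2:8]=[CH:13]ON`, in which C13 and C8 form a vinyl group on the oxygen, and that oxygen still carries its amino group.

Side by side, the two drawings have a common outline. One molecule goes in and two come out. In each drawing one bond forms and two bonds break. The two also part in much. In the first reaction one further bond changes its order, in the second reaction three do. The first reaction starts from a urea, and the atom that moves between two carbons is a hydroxyl oxygen. The second reaction starts from an imine with a vinyl group, and the atom that moves between two carbons is a hydrogen. The first reaction ends with an imine and an acid; the second reaction ends with two new carbon-carbon double bonds, one in each product.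

Going through the changing bonds of the urea and of the imine, in the second reaction a hydrogen is among the atoms whose bonds form or break, in the first reaction none is; both start from one molecule and end as more than one; the two are paired because their electronic barriers lie within 5.0 kcal/mol, their heavy atoms within three, they share no molecule and are not of one class.

The level is ωB97M-V/def2-TZVP on geometries from B3LYP-D3(BJ)/def2-SVP in the gas phase throughout; each barrier is counted from the minimum at the reactant end of the path. Zero-point and thermal terms come from a frequency calculation at B3LYP-D3(BJ)/def2-SVP, at 298.15 K.

For the first reaction, in kcal/mol: 71.1 in electronic energy, 67.6 with zero-point energy, 67.7 as an enthalpy, 67.8 as a free energy (harmonic, 1 atm), 67.7 as a free energy (low modes after Grimme, 1 M). The barrier of the second reaction, kind by kind, in kcal/mol: 70.9 (electronic energy), 65.7 (with zero-point energy), 65.6 (enthalpy), 66.2 (free energy, harmonic, 1 atm), 66.0 (free energy, low modes after Grimme, 1 M).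

From 1 atm to 1 M neither free-energy barrier moves: in each reaction one species becomes one saddle point. What is left of the last step once the standard state is set aside, about -0.2 in the first reaction and about -0.2 kcal/mol in the second, is the low modes' treatment after Grimme.

In electronic energy the two barriers lie within 1.0 kcal/mol of each other; in free energy (low modes after Grimme, 1 M) the first reaction's is the higher by 1.7 kcal/mol. Zero-point energy changes the first reaction's barrier less the second's by +1.7, the step to enthalpy by +0.2, the step to free energy by -0.5 and the last step by +0.1 kcal/mol: +1.5 kcal/mol in all, from +0.2 kcal/mol in electronic energy to +1.7 kcal/mol in free energy (low modes after Grimme, 1 M); a plus raises the first reaction's barrier against the second's. The largest of the four parts is that of zero-point energy; that step leads in 81 of every 100 pairs of this kind (a hydrogen at the changing bonds in one reaction alone; both from one molecule to more than one) drawn as this one is, computed alike, in which one step leads at all. With zero-point energy the second reaction's barrier changes by -5.2 and the first reaction's by -3.5 kcal/mol: the lower step, by 1.7 kcal/mol, is the second reaction's.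

C8-H8 sits in the methyl group on C13 of the second reaction's reactant as drawn. The first reaction has eight modes above 2,500 cm-1 in the reactant and eight at the saddle point; the second has ten and nine; in both the first count equals the number of bonds to hydrogen atoms; the second reaction has one such mode fewer at its saddle point and one bond to hydrogen that breaks, C8-H8; the first reaction has none fewer and none that breaks.

In the two reactions as drawn, bonds to hydrogen stand beside everything else, and of the two zero-point steps the modes above 2,500 cm-1 give -0.1 in the first reaction and -4.4 kcal/mol in the second, 4.3 kcal/mol apart, the lower in the second reaction; all other modes together give -3.4 in the first and -0.8 kcal/mol in the second.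

Our pair sets a hydrogen that travels from carbon to carbon in the second reaction beside a hydroxyl hydrogen that stays on its oxygen in the first reaction, and the zero-point step is the lower where a hydrogen is among the atoms whose bonds form or break, as in 82 of 100 pairs of this kind; here every pair of the kind is counted, whichever step leads, and only the two zero-point steps are compared.

Stretches of bonds to hydrogen make up the modes above 2,500 cm-1; the second reaction's saddle point has one such stretch fewer than the reactant, that of the bond to hydrogen that breaks, and that stretch's zero-point energy comes off the barrier; all other modes together take back 2.6 kcal/mol of the 4.3 kcal/mol that the modes above 2,500 cm-1 put between the two zero-point steps.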